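`[cH:4]1[cH:3][n:11][n:6][cH:8][n:9]1.C[C:7](C=O)=[CH2:2]>>C[C@@:7]1(C=O)[C@H:3]2[CH:4]=[N:9][C@H:8]([N:6]=[N:11]2)[CH2:2]1`

`[cH:4]1[cH:3][n:11][n:6][cH:8][n:9]1.CC(=O)N[C:7](C)=[CH2:2]>>CC(=O)N[C@:7]1(C)[C@H:3]2[CH:4]=[N:9][C@H:8]([N:6]=[N:11]2)[CH2:2]1`

One class holds both reactions shown: taken from left to right as drawn, either one is a Diels-Alder reaction of an azine with an alkene or allene.

The formyl member and the acetamido member start from one and the same six-membered ring, with carbons C3, C4 and C8 and nitrogens N6, N9 and N11; N6 and N11 are neighbours, and C8 stands between N6 and N9. The other molecule on the left-hand side of each member is an alkene with the double bond C7-C2, in which C2 is a methylene carbon and C7 carries a methyl group. The right-hand side of each member is one bicyclic molecule with C3 and C8 as bridgeheads, joined by three bridges: C4 and N9, N11 and N6, C7 and C2. Two bonds form, C3-C7 and C8-C2. The double bond C7-C2 drops to a single bond. N11-N6 and C4-N9 rise to double bonds, and C3-N11, N6-C8, C4-C3 and C8-N9 drop to single bonds. One group is changed from member to member: the formyl group, joined to C7 through its carbon, in the formyl member, and the acetamido group, joined to C7 through its nitrogen, in the acetamido member. On the left-hand side this group stands on the alkene carbon C7; on the right-hand side it stands on C7 as a ring carbon bonded to C3 and C2, so on both sides it stands directly on an atom whose bonds change.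

A reaction energy is, for both members, the difference between the separate, relaxed molecules of the two sides, left-hand side subtracted from right-hand side; which member has the lower, that is the more negative, reaction energy is said only for differences above 1.0 kcal/mol; neither the level nor the medium changes: each number is a reaction energy at B3LYP-D3(BJ)/def2-SVP in the gas phase; structures are not part of the comparison: reactants and products are those of B3LYP-D3(BJ)/def2-SVP, and so are the harmonic frequencies; each free energy is that of ideal gases at 1 atm and 298.15 K; two molecules end as one in both reactions: translation and rotation are given up for vibration, a loss of entropy that the free energy counts and the electronic energy does not. In electronic energy the reaction energy of the formyl member is -9.6 kcal/mol and that of the acetamido member -12.0 kcal/mol; the acetamido member's reaction energy is the lower of the two, by 2.4 kcal/mol. Taken in free energy, the reaction energy is 8.3 kcal/mol in the formyl member's case and 6.9 kcal/mol in the acetamido member's: the acetamido member is lower in reaction energy by 1.4 kcal/mol. The acetamido member's reaction energy less the formyl member's equals the energy of an exchange on paper, in which the acetamido member's reaction runs forwards and the formyl member's backwards. The step from electronic energy to free energy changes the reaction energy of the formyl member by +17.9 kcal/mol and that of the acetamido member by +18.9 kcal/mol; with its sign, the difference is -2.4 kcal/mol before and -1.4 kcal/mol after the change, 1.0 kcal/mol apart. Within the class (319 counted pairs from 277 reactions), a reaction energy shifts by 18.9 kcal/mol in the median, a difference by 0.6 kcal/mol (sizes only); eight in ten differences change by 1.1 kcal/mol at most; a lower member is named in electronic energy in 233 pairs; in free energy that member stays lower in 213, gives way in none, and the call is too close in 20; the pairs counted for the class include this pair. For one more pair from the class, no correction is applied: the difference in electronic energy is taken over in free energy, and eight times out of ten that misses by 1.1 kcal/mol or less; the ranking is kept in 213 of 233 ranked pairs; single reaction energies are shifted at least twice as much, 18.9 kcal/mol against 0.6 kcal/mol in the median; the accuracy of the harmonic treatment is not what these counts test. In this pair the difference changes by 1.0 kcal/mol, within the rule's 1.1 kcal/mol; and the acetamido member keeps the lower reaction energy from electronic energy to free energy.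

How often such an estimate holds was counted on some computed cases of the class; for further cases it may hold less often.

The electronic reaction energies are better taken from ωB97M-V/def2-TZVP, which on the same geometries gives -14.0 kcal/mol for the formyl member and -17.3 kcal/mol for the acetamido member.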